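Start with the reactant as drawn, a four-membered ring with a ketone, a chlorine and an ethyl group on it: `CC[C@H:6]1[C:3](=O)[CH:7]=[C:4]1Cl`. C3 carries the carbonyl oxygen. C4 carries the chlorine, and C7, its partner in the ring double bond, carries a hydrogen. C6 sits between C3 and C4 and carries the ethyl group and a hydrogen, which makes it the one stereocentre in the molecule.

Opening the ring breaks C3-C6. C3-C7 rises to a double bond and gives the ketene end, C4-C6 rises to a double bond, and C7-C4 drops to a single bond. The oxygen stays on C3, the chlorine on C4 and the ethyl group on C6, while the stereocentre at C6 is lost.

Both paths make these same bond changes, and they go by the name of the alkene they leave behind. One path, `CC[C@H:6]1[C:3](=O)[CH:7]=[C:4]1Cl>>CC/[CH:6]=[C:4](\Cl)[CH:7]=[C:3]=O`, gives the Z-alkene `CC/C=C(\Cl)C=C=O`, with the ethyl group and the chlorine on the same side of the new double bond. The other, `CC[C@H:6]1[C:3](=O)[CH:7]=[C:4]1Cl>>CC/[CH:6]=[C:4](/Cl)[CH:7]=[C:3]=O`, gives the E-alkene `CC/C=C(/Cl)C=C=O`, with the ethyl group on the side of the ketene arm.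

The forecaster reasoned that the two paths would differ in the way C6 turns as the ring opens. It pictured the ethyl group swinging outward on the way to the Z-alkene and inward toward C3 on the way to the E-alkene. An inward ethyl group would have to pass its filled bonds through the region of the breaking bond and the forming ketene. The forecaster thought that the hydrogen on C6 would turn inward on the other path and that the outward ethyl group would meet no partner there. The forecaster judged that the chlorine on C4 would have little say in the choice. The forecaster expected that the Z-alkene path would have the lower barrier. It guessed a figure for the gap between the two paths as well.

Unless something else is named, an energy here is an electronic energy at ωB97M-V/def2-TZVP on geometries from B3LYP-D3(BJ)/def2-SVP in the gas phase, and a barrier is counted from the reactant at its lowest located minimum. On the order of the two barriers, the blind forecast that the Z-alkene path would have the lower barrier holds: the barrier in electronic energy above the reactant at its lowest located minimum at ωB97M-V/def2-TZVP//B3LYP-D3(BJ)/def2-SVP in the gas phase on the E-alkene path, 29.9 kcal/mol, is higher than that on the Z-alkene path, 26.6 kcal/mol. The blind forecast of 4.0 kcal/mol for the gap by which the Z-alkene path would lie below the other, both barriers taken in electronic energy above the reactant at its lowest located minimum at ωB97M-V/def2-TZVP//B3LYP-D3(BJ)/def2-SVP in the gas phase, came out 0.7 kcal/mol too large, which counts as a hit. The Z-alkene path is favoured over the E-alkene path, of the paths computed, and the barrier in electronic energy above the reactant at its lowest located minimum at ωB97M-V/def2-TZVP//B3LYP-D3(BJ)/def2-SVP in the gas phase of the Z-alkene path lies 3.3 kcal/mol below that of the E-alkene path.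

Now for the transition states themselves, and the breaking bond C3-C6 in each. The bond orders are of Wiberg's kind, in the IAO basis, at B3LYP-D3(BJ)/def2-SVP. Looking at the two structures, the two paths are about the same in the C3-C6 distance and the share of its change in bond order that C3-C6 has made, all at the transition state. As for position along each path, the transition state is central in both paths.

Next, the two products. Here the reaction energy in electronic energy between the separate, relaxed molecules of the two sides at ωB97M-V/def2-TZVP//B3LYP-D3(BJ)/def2-SVP in the gas phase on the E-alkene path, -0.4 kcal/mol, and that on the Z-alkene path, -1.0 kcal/mol, are about the same.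

One more look at the barriers comes from the method behind the geometries. The barrier in electronic energy above the reactant at its lowest located minimum at B3LYP-D3(BJ)/def2-SVP in the gas phase on the E-alkene path, 26.8 kcal/mol, is higher than that on the Z-alkene path, 23.1 kcal/mol.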